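The bonds to make and break are read off `N=[CH2:3].[H]/N=C\[N:1]=[C:6]=[NH:5]>>[H]/N=C\[NH:1][C:6](=[N:5]/[H])/[CH:3]=N/[H]`: C6-C3 and N1-H3 form, and C3-H3 breaks. In this step a carbon-carbon bond forms, a hydrogen-nitrogen bond forms, a carbon-hydrogen bond breaks and a carbon-nitrogen double bond becomes a single bond; the steps of its class, steps that start from two molecules, taken from a public data set and computed anew, all share this pattern of bonds between the same elements. The class takes in which changing bonds share an atom and leaves out all else in a structure; in size the members go up to 10 non-hydrogen atoms.

One molecule is methanimine, `[CH2:3]=N`: a lone carbon, C3, doubly bonded to a nitrogen that carries one hydrogen. C3 carries two hydrogens, and one of them is H3. The other molecule is a carbodiimide, `[H]/N=C\[N:1]=[C:6]=[NH:5]`, with C6 in the middle of the chain and double bonds from C6 to N1 and to N5. N5 carries one hydrogen. N1 carries none; its other neighbour is a carbon that bears one hydrogen and is doubly bonded to a further nitrogen with a hydrogen of its own. N1-C6 drops to a single bond. At the transition state four of the five named atoms form a ring, and the other labelled atom lies outside it. In the product, `[H]/N=C\[NH:1][C:6](/[CH:3]=N/[H])=[N:5]/[H]`, N1 bears the former H3 and is singly bonded to C6, C6 now bears C3 as a new carbon neighbour, and C3 is left with one hydrogen.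

Both barriers are electronic energies in the gas phase, counted from the separated molecules, on geometries from B3LYP-D3(BJ)/def2-SVP. This step's barrier reads 68.2 kcal/mol at B3LYP/def2-SVP and 64.2 kcal/mol at B3LYP-D3(BJ)/def2-SVP, a move by -4.0 kcal/mol. Among the 76 steps of its class computed alike the median move is -4.4 kcal/mol; between -6.0 kcal/mol and -3.3 kcal/mol lie eight of ten: this step lies inside that span. The barrier at B3LYP-D3(BJ)/def2-SVP of a next step computed alike is estimated by its barrier at B3LYP/def2-SVP with the class's median added, give or take 1.6 kcal/mol: in the class itself that held for eight of ten or more of the steps. This step's own barriers, 68.2 kcal/mol at B3LYP/def2-SVP and 64.2 kcal/mol at B3LYP-D3(BJ)/def2-SVP, differ by 4.0 kcal/mol; the sum with the median, 63.8 kcal/mol, is 0.4 kcal/mol off, within the allowance. This step is one of the 76 steps counted.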